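In `CC(=O)[N-:2][N+:8](C)=[CH2:9].CC[C:4]#[CH:5]>>CC[C:4]1=[CH:5][CH2:9][N:8](C)[N:2]1C(C)=O`, two bonds have to be made, C9-C5 and N2-C4, and none is drawn as breaking; in the same step C9-N8 drops to a single bond and C5-C4 drops to a double bond. The molecule on the left is a small open-chain species, neutral overall, with formal charges on two adjacent nitrogens: N2 carries the negative charge and N8 the positive one. N2 bears an acetyl group, attached through its carbonyl carbon. N8 bears a methyl group and is doubly bonded to C9, a methylene end with two hydrogens. C9, N8 and N2 make up a chain of three atoms, and its two ends are the atoms that take up the alkyne carbons. The partner is a chain of four carbons with its triple bond at the terminus, between C4 and C5. C5 is the terminal carbon and bears one hydrogen; C4 bears an ethyl group. The product is an uncharged five-membered ring holding both nitrogens side by side and one carbon-carbon double bond, the acetyl-bearing nitrogen now bonded to the ring carbon that carries the ethyl group.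

This reaction's class has a card (the numbers of one class's reactions, counted together), which rests on 42 reactions of our own computing; each is, as drawn, a 1,3-dipolar cycloaddition of an azomethine imine to an alkyne; all of them pair an azomethine imine with a terminal alkyne; of each the card counts the path that bonds the substituted carbon of the alkyne to the nitrogen end of the dipole. Energies are electronic energies at ωB97M-V/def2-TZVP//B3LYP-D3(BJ)/def2-SVP in the gas phase; a barrier counts from the separated molecules. The card's barriers have a median of 9.9 kcal/mol; eight of ten lie between 4.4 kcal/mol and 13.3 kcal/mol. As an estimate for a member left out, the median of the others has a mean absolute error of 2.7 kcal/mol; for 43% of the members it lies within two kcal/mol. Made without this reaction, the estimate is 9.9 kcal/mol. For this reaction the calculation gives a barrier of 13.3 kcal/mol. This barrier lies at the upper edge of the span in which eight of ten of the card's barriers lie, within 0.1 kcal/mol of that end. Estimate and calculation lie 3.4 kcal/mol apart, the estimate too low; on the mean the card errs by 2.7 kcal/mol, so this miss is the larger. At the saddle point, eight of ten of the card's reactions show C9-C5 at 2.05 Å to 2.28 Å; estimate 2.15 Å, calculation 2.17 Å; eight of ten of the card's reactions show N2-C4 at 2.39 Å to 2.62 Å; estimate 2.50 Å, calculation 2.44 Å.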